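`CC[C:6]1=[C:1](OC)[C@H:9]2CC[C@@H:3]1[C:7]2=[O:8]`

Start with what sits on the reacting carbons. C1 carries a methoxy group and C6 an ethyl group, and these two carbons share the ring double bond. Beside them stand C9 and C3, each a ring carbon with one hydrogen. Both are bonded to the ketone carbon C7, whose oxygen is O8, and a chain of two methylene carbons also links C9 to C3. So C7 is a one-carbon bridge.

The drawn change is `CC[C:6]1=[C:1](OC)[C@H:9]2CC[C@@H:3]1[C:7]2=[O:8]>>CC[C:6]1=[CH:3]CC[CH:9]=[C:1]1OC.[C-:7]#[O+:8]`. As drawn, from left to right, this step is a cheletropic loss of carbon monoxide from a cyclic ketone to a diene.

Read off the two sides, C9-C7 and C3-C7 break. C9-C1 rises to a double bond and C6-C3 rises to a double bond, while C1-C6 drops to a single bond. C7 leaves with O8 as `[C-]#[O+]`, and the six-membered ring that remains is the diene `CCC1=CCCC=C1OC`.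

What should all that cost? From the structures one would expect the growing diene and the opening of the cage to ease the saddle point. The forecaster reasoned that the methoxy group on C1 would bring the barrier down somewhat against the same cage without it. It also expected the two ordinary single bonds to the carbonyl carbon to demand a climb all the same. For the overall energy, the forecaster reasoned that opening the cage and forming the strong triple bond of carbon monoxide would outweigh the sigma bonds lost against the pi bond gained. It expected the step to run clearly downhill in electronic energy.

One convention for all that comes: the level is ωB97M-V/def2-TZVP//B3LYP-D3(BJ)/def2-SVP in the gas phase and the energies are given in electronic energy, unless something else is named; a barrier is counted from the reactant at its lowest located minimum. The climb to the saddle point comes out as a barrier of 37.0 kcal/mol in electronic energy above the reactant at its lowest located minimum at ωB97M-V/def2-TZVP//B3LYP-D3(BJ)/def2-SVP in the gas phase. The blind forecast of 33.0 kcal/mol for the barrier in electronic energy above the reactant at its lowest located minimum at ωB97M-V/def2-TZVP//B3LYP-D3(BJ)/def2-SVP in the gas phase lies 4.0 kcal/mol under the calculated value.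

A barrier needs a zero, and the path has a starting point of its own at its reactant end. There the calculation reports a barrier of 37.0 kcal/mol in electronic energy above the minimum at the reactant end of the path at ωB97M-V/def2-TZVP//B3LYP-D3(BJ)/def2-SVP in the gas phase.

Anyone who plans around such a figure will also ask how much hangs on the choice of method. Keeping the structures of the saddle point and of the minima on both sides as B3LYP-D3(BJ)/def2-SVP gave them, the barrier in electronic energy above the reactant at its lowest located minimum in the gas phase is 33.4 kcal/mol at B3LYP-D3(BJ)/def2-SVP, 35.4 kcal/mol at M06-2X/6-31G(d), 40.1 kcal/mol at PBE0-D3(BJ)/def2-SVP, 37.7 kcal/mol at PBE0-D3(BJ)/def2-TZVP and 37.0 kcal/mol at ωB97M-V/def2-TZVP. One method at a time, set against B3LYP-D3(BJ)/def2-SVP, M06-2X/6-31G(d)//B3LYP-D3(BJ)/def2-SVP raises the barrier, counted from the reactant at its lowest located minimum, by 1.9 kcal/mol, both in electronic energy in the gas phase. Next, set against B3LYP-D3(BJ)/def2-SVP, PBE0-D3(BJ)/def2-SVP//B3LYP-D3(BJ)/def2-SVP raises the barrier, counted from the reactant at its lowest located minimum, by 6.6 kcal/mol, both in electronic energy in the gas phase. Third, set against B3LYP-D3(BJ)/def2-SVP, PBE0-D3(BJ)/def2-TZVP//B3LYP-D3(BJ)/def2-SVP raises the barrier, counted from the reactant at its lowest located minimum, by 4.2 kcal/mol, both in electronic energy in the gas phase.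

That leaves where the step leads. The path ends with a reaction energy of 2.5 kcal/mol in electronic energy between the minima at the two ends of the path at ωB97M-V/def2-TZVP//B3LYP-D3(BJ)/def2-SVP in the gas phase. The geometry's own method has a reaction energy of 4.4 kcal/mol in electronic energy between the minima at the two ends of the path at B3LYP-D3(BJ)/def2-SVP in the gas phase. The step carries a reaction energy of 4.5 kcal/mol in electronic energy between the separate, relaxed molecules of the two sides at ωB97M-V/def2-TZVP//B3LYP-D3(BJ)/def2-SVP in the gas phase. The blind forecast of -14.0 kcal/mol for the reaction energy in electronic energy between the separate, relaxed molecules of the two sides at ωB97M-V/def2-TZVP//B3LYP-D3(BJ)/def2-SVP in the gas phase lies 18.5 kcal/mol under the calculated value.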